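`COC[CH2:2][CH2:3][O:9][C:4](SC)=[S:8]`

Look at the two carbons that react: C2 carries a methoxymethyl group, C3 carries the oxygen O9 of a thiocarbonyl ester, and the two are joined in a plain open chain. The reaction as drawn is `COC[CH2:2][CH2:3][O:9][C:4](SC)=[S:8]>>COC[CH:2]=[CH2:3].CS[C:4](=[O:9])[SH:8]`. The step drawn here, read from left to right, is a Chugaev elimination.

The reactant, `COC[CH2:2][CH2:3][O:9][C:4](=[S:8])SC`, is a single molecule with a three-carbon chain between two oxygens: the methoxy oxygen at one end and O9 at the other. C2 is the middle carbon of that chain and has two hydrogens, one of them H2. C3 is the end carbon and also has two hydrogens. Beyond O9 stands C4, which is double-bonded to S8 and also bonded to a second sulfur that bears a methyl group.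

The step splits this molecule in two. In the chain, H2-C2 breaks, C3-O9 breaks, and C2-C3 rises to a double bond. On the thiocarbonyl part, H2-S8 forms, O9-C4 rises to a double bond, and C4-S8 drops to a single bond. No bond to the methoxy oxygen or to the methyl-bearing sulfur changes. At the saddle point the reacting atoms C2, C3, O9, C4, S8 and H2 form a ring of six atoms.

What is new in `[CH2:3]=[CH:2]COC` is the alkene: C3 is now a methylene end, and C2 bears one hydrogen beside the methoxymethyl group. In `CS[C:4](=[O:9])[SH:8]`, C4 bears O9 as a carbonyl oxygen, and S8 is a thiol sulfur holding the former H2.

Geometries from B3LYP-D3(BJ)/def2-SVP; on them electronic energies in the gas phase, barriers from the reactant at its lowest located minimum. This step's barrier is 49.0 kcal/mol at M06-2X/def2-TZVP and 47.3 kcal/mol at ωB97M-V/def2-TZVP: it moves by -1.7 kcal/mol. That move has a median of -1.6 kcal/mol in its class (94 steps computed alike) and runs from -2.0 kcal/mol to -1.1 kcal/mol in eight of ten: this step lies inside that span. In eight of ten or more of these steps the class's median, added to the barrier at M06-2X/def2-TZVP, gave the barrier at ωB97M-V/def2-TZVP to within 0.5 kcal/mol: on a next step of the class computed alike allow for that much. This step's own sum, 47.4 kcal/mol, misses its barrier at ωB97M-V/def2-TZVP by 0.1 kcal/mol: within the allowance; without the median added the miss is 1.7 kcal/mol; this step is itself among the 94 steps counted.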